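The question: when `C=CC(=C)C(F)(F)F` adds to `CC#CC#N`, how high is the barrier to each of the two ring closures, meta and para, and what sets their transition states apart?

Both paths share their starting point and their kind of product. The diene `FC(F)(F)[C:1]([CH:5]=[CH2:8])=[CH2:2]` brings four carbons in a row, C2, C1, C5 and C8, with the trifluoromethyl group on C1. The alkyne `C[C:7]#[C:4]C#N` brings two carbons, C7 with its methyl group and C4 with its cyano group. Each product holds a six-membered ring built from these six atoms, and two bonds form on each path. In both products C5-C1 rises to a double bond. C8-C5 drops to a single bond, and C1-C2 drops to a single bond. C7-C4, drawn as a triple bond in the alkyne, stands as a double bond in each product.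

The paths part over which end of the diene meets which end of the alkyne. On the meta path, `FC(F)(F)[C:1]([CH:5]=[CH2:8])=[CH2:2].C[C:7]#[C:4]C#N>>C[C:7]1=[C:4](C#N)[CH2:2][C:1](C(F)(F)F)=[CH:5][CH2:8]1`, C8-C7 forms and C2-C4 forms. C4 ends up bonded to C2, and the cyano group stands meta to the trifluoromethyl group in the ring. On the para path, `FC(F)(F)[C:1]([CH:5]=[CH2:8])=[CH2:2].C[C:7]#[C:4]C#N>>C[C:7]1=[C:4](C#N)[CH2:8][CH:5]=[C:1](C(F)(F)F)[CH2:2]1`, C8-C4 forms and C2-C7 forms. Here C4 ends up bonded to C8, and the cyano group stands para to the trifluoromethyl group.

Three things stay open. How high is the barrier on each path? Does either path come out ahead? Do the two transition states differ in how the two new bonds share the work, or in the charge on C4 and C7?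

Take each path to its transition state. On the meta path the reacting atoms form a ring of six atoms, and on the para path they form a ring of six atoms as well. A word on the terms comes in here: charges are IAO charges and bond orders are Wiberg bond orders in the IAO basis, at B3LYP-D3(BJ)/def2-SVP. As for the place of the saddle point along each path, the transition state is early in both paths.

How high do these saddle points stand? For the energies, what follows is electronic energy at ωB97M-V/def2-TZVP on geometries from B3LYP-D3(BJ)/def2-SVP in the gas phase, with each barrier counted from the separated molecules, wherever nothing else is named. With the two paths side by side, the barrier in electronic energy above the separated molecules at ωB97M-V/def2-TZVP//B3LYP-D3(BJ)/def2-SVP in the gas phase on the para path, 21.7 kcal/mol, and that on the meta path, 21.7 kcal/mol, are about the same. The barrier in electronic energy above the separated molecules at ωB97M-V/def2-TZVP//B3LYP-D3(BJ)/def2-SVP in the gas phase of the meta path and that of the para path lie 0.0 kcal/mol apart, which counts as about the same. As the verdict on the fork, the para path and the meta path lie too close to name a winner.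

At the end of each path stands its product, `CC1=C(C#N)CC(C(F)(F)F)=CC1` for meta and `CC1=C(C#N)CC=C(C(F)(F)F)C1` for para. The reaction energy in electronic energy between the separate, relaxed molecules of the two sides at ωB97M-V/def2-TZVP//B3LYP-D3(BJ)/def2-SVP in the gas phase on the para path, -67.1 kcal/mol, and that on the meta path, -66.7 kcal/mol, are about the same.

What do the two transition states have in common, and where do they part? Set next to each other, the two paths are about the same in the mean share of their change in bond order that the two forming bonds have made, the charge on C8 and the charge on C2, all at the transition state. One measure that does tell them apart is how evenly the two forming bonds have come along on each path. The synchronicity at the para transition state, 0.78, is smaller than that at the meta transition state, 0.87.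

The other measure is the charge on the two alkyne carbons, which meet different partners on the two paths: on the meta path C7 meets C8 and C4 meets C2, on the para path C7 meets C2 and C4 meets C8. The meta saddle point shows 0.04 e on C7 at the meta transition state and -0.11 e on C4. The para saddle point shows 0.03 e on C7 at the para transition state and -0.10 e on C4.

The closing comparison takes up the level used for the geometries: the barrier in electronic energy above the separated molecules at B3LYP-D3(BJ)/def2-SVP in the gas phase on the meta path, 16.9 kcal/mol, is higher than that on the para path, 15.8 kcal/mol.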